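`N#Cc1cccc([N:4]=[N+:7]=[N-:5])c1.C[C:9]1=[C:1](C)C(=O)OC1=O`

N4-C9 and N5-C1 are the two bonds you have to make today, and no bond is drawn as breaking outright. Here is the reaction as drawn, so keep it in front of you: `N#Cc1cccc([N:4]=[N+:7]=[N-:5])c1.C[C:9]1=[C:1](C)C(=O)OC1=O>>C[C@@:9]12C(=O)OC(=O)[C@:1]1(C)[N:5]=[N:7][N:4]2c1cccc(C#N)c1`.

Start on the left with `N#Cc1cccc([N:4]=[N+:7]=[N-:5])c1`. Read along its azide chain: N4 is the nitrogen bonded to the benzene ring, N7 is the central nitrogen with the formal plus charge, and N5 is the terminal nitrogen with the formal minus charge. The benzene ring also carries a cyano group, meta to N4, and you can leave that group out of the bond count. Now take the partner, `C[C:9]1=[C:1](C)C(=O)OC1=O`. Its ring has five atoms: C9, C1, two carbonyl carbons and one oxygen between those two. C9 and C1 are joined by the double bond, and each of them carries a methyl group and a carbonyl carbon.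

Now draw the product, `C[C@@:9]12C(=O)OC(=O)[C@:1]1(C)[N:5]=[N:7][N:4]2c1cccc(C#N)c1`. You see that N4 has gone to C9 and N5 to C1, so N4, N7, N5, C1 and C9 close a new ring of five atoms, fused to the old one along C9-C1. C9-C1 drops to a single bond, and N4-N7 drops to a single bond as well. N7-N5 is drawn double on both sides.

As drawn, from left to right, this step is a 1,3-dipolar cycloaddition of an azide to an alkene.

Two conventions for what comes next. Unless something else is named, an energy here is an electronic energy at B3LYP-D3(BJ)/def2-SVP in the gas phase and a barrier is counted from the complex of the two partners. The bond orders are of Wiberg's kind, in the IAO basis.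

Now follow the path with me. The path runs in one stage.

Where does the transition state lie? The transition state comes at 48% of the stretch of the path in which the bonds change. Judged by how far the bond changes have come at the transition state, 41% on average (under 40% early, over 60% late), the transition state is central; the per cent of the stretch says where it lies on the way, which is another measure.

What do N4-C9 and N5-C1 measure around there? Once 50% of the stretch of the path in which the bonds change lies behind, the electronic energy at B3LYP-D3(BJ)/def2-SVP in the gas phase has come to 23.9 kcal/mol above the complex of the two partners; N4-C9 measures 2.08 Å (bond order 0.37), N5-C1 measures 2.02 Å (0.43).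

How high is the climb, then? In the calculation the climb comes out as a 23.9 kcal/mol barrier above the complex of the two partners, in electronic energy at B3LYP-D3(BJ)/def2-SVP in the gas phase. Beside it stands a 27.1 kcal/mol barrier above the complex of the two partners, in electronic energy at ωB97M-V/def2-TZVP//B3LYP-D3(BJ)/def2-SVP in the gas phase.

And on the product side of the transition state, what do N4-C9 and N5-C1 measure? Once 96% of the stretch of the path in which the bonds change lies behind, the electronic energy at B3LYP-D3(BJ)/def2-SVP in the gas phase has come to 2.4 kcal/mol above the complex of the two partners; N4-C9 measures 1.62 Å (bond order 0.84), N5-C1 measures 1.56 Å (0.90).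

The point at 96% of that stretch is not the path's end: its energy stands 7.3 kcal/mol above the minimum at the product end of the path. The calculation gives a reaction energy of -4.9 kcal/mol between the minima at the two ends of the path, in electronic energy at B3LYP-D3(BJ)/def2-SVP in the gas phase.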